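`Clc1ccc([C:6]#[N+:2][S-:3])cc1.CS[CH:5]=[CH2:8]`

Both reactions start from the same partner, `[S-:3][N+:2]#[C:6]c1ccc(Cl)cc1`, a nitrile sulfide with a para-chlorophenyl group on its carbon C6 and a terminal sulfur S3. The alkene has two distinct carbons as drawn: C8 is an unsubstituted methylene end, while C5 bears the group that varies. C5 carries a methylthio group in `[CH2:8]=[CH:5]SC` and a methoxycarbonyl group in `[CH2:8]=[CH:5]C(=O)OC`. The drawn products have C6-C8 and S3-C5 as new bonds, C6-N2 drops from a triple to a double bond, and C8-C5 drops to a single bond. Each product, `CS[C@H]1CC(c2ccc(Cl)cc2)=NS1` or `COC(=O)[C@H]1CC(c2ccc(Cl)cc2)=NS1`, holds a five-membered ring. The varied group sits directly on an atom that gains a bond.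

The forecaster pictured the dipole as electron-rich, with a filled frontier orbital high in energy. A partner with a low-lying empty orbital should then activate it most strongly. The forecaster expected the methoxycarbonyl group to pull electron density out of the double bond and to lower that empty orbital. The methylthio group would instead act as a net donor through its sulfur lone pair, and it would give a weaker frontier match. The forecaster concluded that the methoxycarbonyl member would have the lower barrier, and it expected a definite gap between the two members.

The level is ωB97M-V/def2-TZVP//B3LYP-D3(BJ)/def2-SVP in the gas phase and the energies are given in electronic energy, unless something else is named; a barrier is counted from the separated molecules. The blind forecast that the methoxycarbonyl member would have the lower barrier holds: the barrier in electronic energy above the separated molecules at ωB97M-V/def2-TZVP//B3LYP-D3(BJ)/def2-SVP in the gas phase for the methoxycarbonyl member, 5.3 kcal/mol, is lower than that for the methylthio member, 7.2 kcal/mol. Now the size of the gap between the members. The blind forecast of 2.5 kcal/mol for the gap by which the methoxycarbonyl member would lie below the other, both barriers taken in electronic energy above the separated molecules at ωB97M-V/def2-TZVP//B3LYP-D3(BJ)/def2-SVP in the gas phase, came out 0.6 kcal/mol too large, which counts as a hit. The barrier in electronic energy above the separated molecules at ωB97M-V/def2-TZVP//B3LYP-D3(BJ)/def2-SVP in the gas phase of the methoxycarbonyl member lies 1.9 kcal/mol below that of the methylthio member.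

The step itself comes next, with the two transition states read one beside the other. The bond orders are of Wiberg's kind, in the IAO basis and the charges are IAO charges, at B3LYP-D3(BJ)/def2-SVP. In the calculation, the transition state is early in both members. The bond to ask about is S3-C5, the new bond on the atom that bears the varied group, and then C6-C8 at the other end of the alkene. The two members are about the same in the share of its change in bond order that C6-C8 has made, the share of its change in bond order that S3-C5 has made and the charge on C6, all at the transition state. Beyond the transition state lies the ring product, and the reaction energy in electronic energy between the separate, relaxed molecules of the two sides at ωB97M-V/def2-TZVP//B3LYP-D3(BJ)/def2-SVP in the gas phase for the methoxycarbonyl member, -52.4 kcal/mol, is higher than that for the methylthio member, -54.1 kcal/mol.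

Back at the transition state, on C5, which carries the varied group, the charge on C5 at the transition state of the methylthio member, -0.23 e, is more negative than that at the transition state of the methoxycarbonyl member, -0.18 e. At C8, the methylene end, the charge on C8 at the transition state of the methoxycarbonyl member, -0.28 e, is more positive than that at the transition state of the methylthio member, -0.33 e. On S3, the partner of C5 in the forming bond, the charge on S3 at the transition state of the methoxycarbonyl member, 0.07 e, is more positive than that at the transition state of the methylthio member, -0.03 e.

Which way does the charge on S3 go with the barrier in this pair?

In this pair the lower barrier in electronic energy above the separated molecules at ωB97M-V/def2-TZVP//B3LYP-D3(BJ)/def2-SVP in the gas phase goes with the more positive charge on S3 at the transition state.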